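`CCOC(C1=C(O/C(=C\c2c[nH]c3ncccc23)C1=O)[N:6]1[CH2:4][CH2:1][CH:7]([CH2:5]O)[CH2:3][CH2:2]1)=O`

A furanone ring on N6 and a hydroxymethyl group on C7: those are the neighbours of the part you asked about. The carbon of the furanone that holds N6 is bonded on one side to the ring oxygen and on the other to a carbon bearing an ethyl ester. Next along that ring comes a ketone, and beyond the ketone an exocyclic alkene leads to a pyrrolopyridine. Here is the whole molecule, and the start and the end of the step are both drawn this way, with no bond formed or broken: `CCOC(C1=C(O/C(=C\c2c[nH]c3ncccc23)C1=O)[N:6]1[CH2:4][CH2:1][CH:7]([CH2:5]O)[CH2:3][CH2:2]1)=O`.

What happens here is a piperidine ring leaving its chair. Follow it atom by atom: N6-C2-C3-C7-C1-C4, and C4 is bonded back to N6. C2 and C4 flank the nitrogen, C3 and C1 come next, and C7 sits across the ring from N6. The two substituents therefore stand at opposite ends of the moving ring, the furanone on N6 and C5 on C7, with its hydroxyl group at the end of C5.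

Both energies and geometries stem from OrbMol v2, which is a neural network potential. The drawing leaves some questions open, and you can ask them in order. Where does C5 stand on C7 at the start? What shape does the ring reach at the end? Do the bonds around N6 stay in one plane along the way? How strongly is the ring puckered at each point?

The potential mimics ωB97M-V in def2-TZVPD. In the chair, C5 on C7 is equatorial. A chair lies at the start and a twist-boat at the end. The total of the bond angles around N6 reads 360° at the top of the barrier, against about 360° in the chair and about 360° in the twist-boat. At the top of the barrier the total pucker of the ring comes to 0.59 Å; it is 0.56 Å in the chair and 0.76 Å in the twist-boat.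

What remains is the energy bill of the motion. Barriers start from the starting minimum, in gas-phase electronic energy, except where stated. The ring crosses a barrier of 7.1 kcal/mol in electronic energy. The barrier rests on a single initial conformer. Counted from the start, the final form is 3.7 kcal/mol higher in electronic energy. The free energy of the step at 298 K comes to 3.6 kcal/mol. The same profile gives 3.4 kcal/mol in electronic energy for the reverse step and 7.2 kcal/mol as the free energy of activation at 298 K (Grimme's treatment of low modes). The step stops short of the inverted chair, which was not calculated.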